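Read straight off the drawing, `c1coc(-c2cc[n:5]cc2)c1.C[C:1](=[O:7])[O:2][OH:8]>>c1coc(-c2cc[n+:5]([O-:8])cc2)c1.C[C:1]([OH:7])=[O:2]`, the reacting atoms are the ring nitrogen N5 in one molecule and the peroxy oxygens O2 and O8 in the other, with the carbonyl carbon C1 next to O2. The step drawn here, read from left to right, is an oxidation of a pyridine at nitrogen to its N-oxide by a peracid. On the left, `c1coc(-c2cc[n:5]cc2)c1` is a six-membered pyridine ring with a five-membered furan ring on the carbon para to N5; the link starts at the furan carbon next to the furan oxygen. N5 carries no substituent and no formal charge. Its partner, `C[C:1](=[O:7])[O:2][OH:8]`, is peracetic acid: C1 has a methyl group, a double bond to O7 and a single bond to O2, and the chain runs on through O8 to H8. On the right, `[O-:8][n+:5]1ccc(-c2ccco2)cc1` is the oxide of that pyridine, and `C[C:1](=[O:2])[OH:7]` is acetic acid. Two bonds are new: N5-O8 forms, and H8-O7 forms. Two are gone: O8-O2 breaks, and O8-H8 breaks. N5 now bears a formal plus charge and O8 a formal minus charge, with O8 bonded to N5 alone. At the acid end, C1-O7 drops to a single bond and O2-C1 rises to a double bond. O7 is the hydroxyl oxygen of the acetic acid, and O2 is its carbonyl oxygen. A single level serves throughout, B3LYP-D3(BJ)/def2-SVP in the gas phase, for geometries and harmonic frequencies too; a reaction energy here is the product side's energy less the reactant side's, taken between the separate, relaxed molecules of the two sides; in this class two molecules become two others. In electronic energy the reaction energy is -26.3 kcal/mol, with zero-point energy -25.8 kcal/mol: this step's correction comes to +0.5 kcal/mol. The correction is a change in zero-point energy, the energy that every vibration keeps even at absolute zero: the product side's less the reactant side's. Leaving the class aside and counting all 2,071 computed steps in which two molecules become two others, none larger than 23 non-hydrogen atoms, the median of the corrections is +1.2 kcal/mol and four in five fall between -0.2 kcal/mol and +1.8 kcal/mol; so a step of no known class is estimated by its electronic reaction energy plus 1.2 kcal/mol, with 1.4 kcal/mol as the margin. A step run backwards has the opposite correction, though, so that estimate holds only for steps like those counted. Among 58 counted steps of this class the median correction is +0.6 kcal/mol; +0.5 kcal/mol to +0.7 kcal/mol holds four in five; this step's own correction lies at the lower end of that range. The class's rule gives a further step's reaction energy with zero-point energy as its electronic reaction energy plus 0.6 kcal/mol, give or take 0.1 kcal/mol (how far that range reaches from its median); the margins told here describe the correction's spread, not the reaction energy's accuracy. This step by the coarser rule: -25.1 kcal/mol, against -25.8 kcal/mol from the calculation, a gap of 0.7 kcal/mol, inside that rule's margin of 1.4 kcal/mol. The class's rule on this step: -26.3 kcal/mol plus 0.6 kcal/mol gives -25.7 kcal/mol, 0.1 kcal/mol from the computed -25.8 kcal/mol, inside the class's margin of 0.1 kcal/mol; here the class's rule comes nearer.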